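`C[CH:3]=[N+:1]=[N-:5].Fc1cccc(C[C:9]#[CH:7])c1`

One partner is a diazo compound. C3 carries a methyl group and one hydrogen and is bonded to N1, the central nitrogen with the formal plus charge, while N5 at the end of the chain carries the formal minus charge. The other partner is a terminal alkyne. C7 bears one hydrogen, and C9 bears a methylene group that leads to a benzene ring with fluorine in the meta position.

The step as drawn is `C[CH:3]=[N+:1]=[N-:5].Fc1cccc(C[C:9]#[CH:7])c1>>C[C@@H:3]1[N:1]=[N:5][C:9](Cc2cccc(F)c2)=[CH:7]1`.

Which bonds are new? They are C3-C7 and N5-C9, and the ring that closes holds C3, N1, N5, C9 and C7. C3-N1 drops to a single bond. C7-C9, a triple bond in the alkyne, stands as a double bond in the ring. C3 keeps its methyl group and its hydrogen, and C9 keeps the methylene group.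

The step drawn here, read from left to right, is a 1,3-dipolar cycloaddition of a diazo compound to an alkyne.

How high is the barrier on the way to this ring? The setting, unless another is named: electronic energy, ωB97M-V/def2-TZVP//B3LYP-D3(BJ)/def2-SVP, the gas phase, with a barrier measured from the complex of the two partners. In the calculation, the step meets a barrier that comes to 20.0 kcal/mol in electronic energy above the complex of the two partners at ωB97M-V/def2-TZVP//B3LYP-D3(BJ)/def2-SVP in the gas phase.

Is that the one value for this saddle point, or do other levels give other values on the same geometries? Keeping the structures of the saddle point and of the minima on both sides as B3LYP-D3(BJ)/def2-SVP gave them, the barrier in electronic energy above the complex of the two partners in the gas phase is 18.5 kcal/mol at B3LYP-D3(BJ)/def2-SVP, 19.9 kcal/mol at M06-2X/6-31G(d), 21.5 kcal/mol at M06-2X/def2-TZVP, 22.0 kcal/mol at ωB97X-D/def2-TZVP and 20.0 kcal/mol at ωB97M-V/def2-TZVP.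

How far does each of these levels stand from the level that supplied the geometries? Set against B3LYP-D3(BJ)/def2-SVP, M06-2X/6-31G(d)//B3LYP-D3(BJ)/def2-SVP raises the barrier, counted from the complex of the two partners, by 1.4 kcal/mol; both barriers are in electronic energy in the gas phase. Counted the same way, set against B3LYP-D3(BJ)/def2-SVP, M06-2X/def2-TZVP//B3LYP-D3(BJ)/def2-SVP raises the barrier, counted from the complex of the two partners, by 3.0 kcal/mol; both barriers are in electronic energy in the gas phase. Likewise, set against B3LYP-D3(BJ)/def2-SVP, ωB97X-D/def2-TZVP//B3LYP-D3(BJ)/def2-SVP raises the barrier, counted from the complex of the two partners, by 3.5 kcal/mol; both barriers are in electronic energy in the gas phase.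

What happens to the barrier once a continuum surrounds the molecules? The calculation treats two media, each with two continuum models. At B3LYP-D3(BJ)/def2-SVP, in electronic energy, a conductor-like polarizable continuum model of acetonitrile in place of the gas phase moves the barrier, counted from the complex of the two partners, by 0.3 kcal/mol: the two values count as about the same. With the second model of that medium, at B3LYP-D3(BJ)/def2-SVP, in electronic energy, the SMD (solvation model based on density) continuum model of acetonitrile in place of the gas phase moves the barrier, counted from the complex of the two partners, by 0.9 kcal/mol: the two values count as about the same. Turning to the other medium, at B3LYP-D3(BJ)/def2-SVP, in electronic energy, a conductor-like polarizable continuum model of toluene in place of the gas phase moves the barrier, counted from the complex of the two partners, by 0.1 kcal/mol: the two values count as about the same. With its second model, at B3LYP-D3(BJ)/def2-SVP, in electronic energy, the SMD (solvation model based on density) continuum model of toluene in place of the gas phase moves the barrier, counted from the complex of the two partners, by 0.9 kcal/mol: the two values count as about the same.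

Where does the step lead once the ring stands? The step has a -49.8 kcal/mol reaction energy in electronic energy between the minima at the two ends of the path at B3LYP-D3(BJ)/def2-SVP in the gas phase. The path shows a -54.5 kcal/mol reaction energy in electronic energy between the minima at the two ends of the path at ωB97M-V/def2-TZVP//B3LYP-D3(BJ)/def2-SVP in the gas phase.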